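`Fc1ccc([C:7]#[N+:4][CH2-:8])cc1.COC(=O)OC[C:2]#[CH:6]`

Look first at what sits on the reacting atoms. C7 carries a para-fluorophenyl ring and is bonded to N4, which bears a formal positive charge. C8 is a bare methylene end on N4 with a formal negative charge. In the other molecule, C6 is the terminal alkyne carbon with its hydrogen, and C2 carries a methylene group tied to the methyl carbonate group. Here is the step as drawn: `Fc1ccc([C:7]#[N+:4][CH2-:8])cc1.COC(=O)OC[C:2]#[CH:6]>>COC(=O)OC[C:2]1=[CH:6][C:7](c2ccc(F)cc2)=[N:4][CH2:8]1`. As drawn, from left to right, this step is a 1,3-dipolar cycloaddition of a nitrile ylide to an alkyne.

What has to change? Two bonds form, C7-C6 and C8-C2. The product, as drawn, holds a five-membered ring.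

What should you reckon on from the structures alone? The forecaster pictured the ylide as a bent, high-energy dipole. It reasoned that the carbonate-bearing methylene on C2 would leave the triple bond fairly unpolarized. The orbital match should then be moderate. The forecaster argued that the reactivity of the dipole should still outweigh this match in setting the barrier. For the whole reaction, the forecaster expected a run downhill, with two new sigma bonds and conjugation between the aryl ring and the carbon-nitrogen double bond.

How high is the barrier, then? What follows is electronic energy at ωB97M-V/def2-TZVP on geometries from B3LYP-D3(BJ)/def2-SVP in the gas phase, with each barrier counted from the separated molecules, wherever nothing else is named. The saddle point stands at a 6.2 kcal/mol barrier at ωB97M-V/def2-TZVP//B3LYP-D3(BJ)/def2-SVP in the gas phase, in electronic energy, above the separated molecules. The blind forecast of 8.0 kcal/mol for the barrier in electronic energy above the separated molecules at ωB97M-V/def2-TZVP//B3LYP-D3(BJ)/def2-SVP in the gas phase turned out 1.8 kcal/mol too high, which counts as a hit.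

Now walk up the ladder of energies. Zero-point energy brings you to a 6.7 kcal/mol barrier at ωB97M-V/def2-TZVP//B3LYP-D3(BJ)/def2-SVP in the gas phase, in electronic energy with zero-point energy, above the separated molecules. The enthalpy of activation is the heat content of the saddle point minus that of the starting molecules, with vibrational and thermal terms included. Here it comes out as a 6.7 kcal/mol barrier at ωB97M-V/def2-TZVP//B3LYP-D3(BJ)/def2-SVP in the gas phase, in enthalpy, above the separated molecules.

What about free energy? The harmonic treatment places it at an 18.2 kcal/mol barrier at ωB97M-V/def2-TZVP//B3LYP-D3(BJ)/def2-SVP in the gas phase, in free energy (harmonic, 1 atm), above the separated molecules. Grimme's treatment of the low modes gives a 20.1 kcal/mol barrier at ωB97M-V/def2-TZVP//B3LYP-D3(BJ)/def2-SVP in the gas phase, in free energy (low modes after Grimme, 1 atm), above the separated molecules. Change the standard state and you read a 16.3 kcal/mol barrier at ωB97M-V/def2-TZVP//B3LYP-D3(BJ)/def2-SVP in the gas phase, in free energy (harmonic, 1 M), above the separated molecules for the harmonic case. The low-mode treatment in that same standard state gives an 18.2 kcal/mol barrier at ωB97M-V/def2-TZVP//B3LYP-D3(BJ)/def2-SVP in the gas phase, in free energy (low modes after Grimme, 1 M), above the separated molecules.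

So far every count has started from the separated molecules. Where else can you start? The two partners form a complex at the reactant end of the path. Counted from there, the calculation finds a 9.9 kcal/mol barrier at ωB97M-V/def2-TZVP//B3LYP-D3(BJ)/def2-SVP in the gas phase, in electronic energy, above the complex of the two partners. In harmonic free energy, the same complex gives a 13.4 kcal/mol barrier at ωB97M-V/def2-TZVP//B3LYP-D3(BJ)/def2-SVP in the gas phase, in free energy (harmonic, 1 atm), above the complex of the two partners.

Where does the step lead? The path spans a reaction energy of -95.1 kcal/mol at ωB97M-V/def2-TZVP//B3LYP-D3(BJ)/def2-SVP in the gas phase, in electronic energy, between the minima at the two ends of the path. The same path spans a reaction energy of -91.3 kcal/mol at B3LYP-D3(BJ)/def2-SVP in the gas phase, in electronic energy, between the minima at the two ends of the path. The separated molecules show a reaction energy of -98.9 kcal/mol at ωB97M-V/def2-TZVP//B3LYP-D3(BJ)/def2-SVP in the gas phase, in electronic energy, between the separate, relaxed molecules of the two sides. The blind forecast of -65.0 kcal/mol for the reaction energy in electronic energy between the separate, relaxed molecules of the two sides at ωB97M-V/def2-TZVP//B3LYP-D3(BJ)/def2-SVP in the gas phase turned out 33.9 kcal/mol too high.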